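What barrier does the step `O=c1o[cH:7][cH:8][cH:3][c:4]1Cl.CS[C:5]#[C:1]C>>CS[C:5]1=[C:1](C)[C@H:7]2OC(=O)[C@:4]1(Cl)[CH:3]=[CH:8]2` have in two kinds of calculation, and what allowance does its class call for on a next step?

On the pyrone ring, C4 carries a chlorine atom and is bonded to the carbonyl carbon of the lactone, while C7 carries a hydrogen atom and is bonded to the ring oxygen. C3 and C8, the two ring carbons between them, each carry a hydrogen atom. On the alkyne, C5 carries a methylthio group through its sulfur atom, C1 carries a methyl group, and a triple bond joins the two carbons. The step drawn here, read from left to right, is a Diels-Alder reaction of a 2-pyrone with an alkyne.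

Drawn with localised double bonds, the pyrone has its double bonds at C4-C3 and C8-C7, with a single bond at C3-C8. Two bonds form. C4-C5 joins the chlorine-bearing carbon of the pyrone to the sulfur-bearing carbon of the alkyne, and C7-C1 joins the carbon attached to the ring oxygen to the methyl-bearing carbon of the alkyne. In the same step, C4-C3 drops to a single bond, C8-C7 drops to a single bond and C3-C8 rises to a double bond, while C5-C1 goes from a triple bond to a double bond. The carbonyl group and the ring oxygen appear in no bond that changes.

New in the product `CS[C:5]1=[C:1](C)[C@@H:7]2[CH:8]=[CH:3][C@@:4]1(Cl)C(=O)O2` is a six-membered carbocycle of C4, C3, C8, C7, C1 and C5, with the lactone bridging C4 and C7. C4 now bears the chlorine atom, the carbonyl carbon, C3 and C5; C7 bears its hydrogen atom, the ring oxygen, C8 and C1.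

On geometries from B3LYP-D3(BJ)/def2-SVP throughout: electronic energies in the gas phase, with barriers from the separated molecules. The barrier of this step: 14.8 kcal/mol at B3LYP-D3(BJ)/def2-SVP; 21.7 kcal/mol at ωB97M-V/def2-TZVP; the move, +6.9 kcal/mol. In its class, 77 steps computed alike, the same change comes to +4.7 kcal/mol in the median and to between +4.0 kcal/mol and +8.1 kcal/mol in eight of ten: this step lies inside that span. A next step of this class computed alike: its barrier at B3LYP-D3(BJ)/def2-SVP plus the class's median, give or take 3.4 kcal/mol, is what to expect at ωB97M-V/def2-TZVP: it held in eight of ten or more of these steps. This step's own sum, 19.5 kcal/mol, misses its barrier at ωB97M-V/def2-TZVP by 2.2 kcal/mol: within the allowance; with nothing added the two barriers lie 6.9 kcal/mol apart; this step is itself among the 77 steps counted.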